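One bond has to be made and two have to be broken in `C[C:4](C)([S@+:6]([CH2-:8])[C:5](F)(F)F)[CH3:7]>>F[C:5](F)(F)[S:6][CH3:8].C[C:4](C)=[CH2:7]`: H7-C8 forms, while H7-C7 and C4-S6 break. As drawn, from left to right, this step is an alpha',beta elimination of a free sulfonium ylide over five centres, the ylide carbon taking the beta hydrogen, giving an alkene and a sulfide.

What is attached to what on the left side? S6 carries three carbons: C4, the central carbon of the tert-butyl group; C5, the carbon of the trifluoromethyl group; and C8, a methylene end with a formal negative charge beside the formal positive charge on S6. H7 is bonded to C7, one of the three methyl carbons on C4.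

What do the drawn products hold? C8 ends as a methyl group on S6, and the formal charges are gone: the sulfide keeps C5 and C8 on S6. C4 has lost S6, and C7-C4 rises to a double bond, so the second product is an alkene with two methyl groups on C4.

Which atoms make up the ring at the saddle point? There, five of the six named atoms form a ring, namely H7, C7, C4, S6 and C8, and a bond that changes only in its computed order lies outside it.

Where was that structure located? The saddle point and the minima on both sides were optimised at B3LYP-D3(BJ)/def2-SVP in the gas phase, and every other level here is a single point on those geometries. For the energies that come now, unless the sentence names something else, read every energy as electronic energy at B3LYP-D3(BJ)/def2-SVP in the gas phase and every barrier as measured from the reactant at its lowest located minimum.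

What does each of the other levels do to the barrier? Set against B3LYP-D3(BJ)/def2-SVP, M06-2X/6-31G(d)//B3LYP-D3(BJ)/def2-SVP raises the barrier, counted from the reactant at its lowest located minimum, by 6.3 kcal/mol; both barriers are in electronic energy in the gas phase. Then, set against B3LYP-D3(BJ)/def2-SVP, M06-2X/def2-TZVP//B3LYP-D3(BJ)/def2-SVP raises the barrier, counted from the reactant at its lowest located minimum, by 8.9 kcal/mol; both barriers are in electronic energy in the gas phase. For the remaining single point, set against B3LYP-D3(BJ)/def2-SVP, PBE0-D3(BJ)/def2-SVP//B3LYP-D3(BJ)/def2-SVP raises the barrier, counted from the reactant at its lowest located minimum, by 1.5 kcal/mol; both barriers are in electronic energy in the gas phase.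

How high is the barrier itself at each level? On the geometries optimised at B3LYP-D3(BJ)/def2-SVP, the saddle point's and those of the minima on both sides, the barrier in electronic energy above the reactant at its lowest located minimum in the gas phase comes to 10.7 kcal/mol at B3LYP-D3(BJ)/def2-SVP, 17.0 kcal/mol at M06-2X/6-31G(d), 19.6 kcal/mol at M06-2X/def2-TZVP and 12.2 kcal/mol at PBE0-D3(BJ)/def2-SVP.

And what separates the two sides of the reaction? The calculation arrives at a -33.8 kcal/mol reaction energy between the separate, relaxed molecules of the two sides, in electronic energy at B3LYP-D3(BJ)/def2-SVP in the gas phase. Beside it stands a -35.9 kcal/mol reaction energy between the separate, relaxed molecules of the two sides, in electronic energy at M06-2X/6-31G(d)//B3LYP-D3(BJ)/def2-SVP in the gas phase. Then comes a -33.1 kcal/mol reaction energy between the separate, relaxed molecules of the two sides, in electronic energy at M06-2X/def2-TZVP//B3LYP-D3(BJ)/def2-SVP in the gas phase. The remaining level gives a -30.3 kcal/mol reaction energy between the separate, relaxed molecules of the two sides, in electronic energy at PBE0-D3(BJ)/def2-SVP//B3LYP-D3(BJ)/def2-SVP in the gas phase.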